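`CC[C:6]#[N+:9][CH2-:7].C/[CH:4]=[CH:8]/C=O`

Two new bonds, C6-C4 and C7-C8, are what has to be made in `CC[C:6]#[N+:9][CH2-:7].C/[CH:4]=[CH:8]/C=O>>CC[C:6]1=[N:9][CH2:7][C@H:8](C=O)[C@H:4]1C`. As drawn, from left to right, this step is a 1,3-dipolar cycloaddition of a nitrile ylide to an alkene. The ylide is `[CH2-:7][N+:9]#[C:6]CC`: C6 carries an ethyl group and is triple-bonded to N9, which has the formal plus charge, and N9 in turn holds C7, a methylene end with the formal minus charge. The alkene partner is `C/[CH:4]=[CH:8]/C=O`, an unsaturated aldehyde with a double bond between C4 and C8. C4 carries a methyl group and one hydrogen; C8 carries the aldehyde group and one hydrogen. On the product side stands one molecule, `CC[C:6]1=[N:9][CH2:7][C@H:8](C=O)[C@H:4]1C`, a neutral cyclic imine. Its ring has five members, four carbons and one nitrogen. C6-C4 joins the ethyl-bearing carbon of the ylide to the methyl-bearing carbon of the alkene, and C7-C8 joins the methylene end to the carbon with the aldehyde group. C4-C8 drops to a single bond. The carbon-nitrogen triple bond of the ylide is gone, and a carbon-nitrogen double bond stands in the ring, with the ethyl group on its carbon, C6. C4 and C8 are now neighbouring ring carbons, each with a defined configuration as drawn, and C7 is a ring methylene with no formal charge.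

One set of geometries, optimised at B3LYP-D3(BJ)/def2-SVP, serves both levels; the energies are electronic, in the gas phase; a reaction energy is the difference between the separate, relaxed molecules of the two sides. For this step the calculation gives a reaction energy of -66.4 kcal/mol at B3LYP-D3(BJ)/def2-SVP and of -61.5 kcal/mol at B3LYP-D3(BJ)/def2-TZVP: a shift of +4.9 kcal/mol. Over 262 counted steps of this class, the median shift is +4.9 kcal/mol and eight of ten fall between +4.1 kcal/mol and +5.8 kcal/mol; this step is among those counted and lies inside that span. For a further step of this class, add 4.9 kcal/mol to the value at B3LYP-D3(BJ)/def2-SVP, and the result estimates its reaction energy at B3LYP-D3(BJ)/def2-TZVP, with a margin of 0.9 kcal/mol, as far as that span reaches from the median; that margin is on the change of level alone. Worked on this step, -66.4 kcal/mol plus 4.9 kcal/mol makes -61.5 kcal/mol: the value at B3LYP-D3(BJ)/def2-TZVP, to the tenth. This step's reaction energy is better taken from ωB97M-V/def2-TZVP, which on the same geometries gives -73.9 kcal/mol.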